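`Br[C:10]([CH:5]=[C:7]=[O:8])=[O:3].CO[C:6]#[CH:1]>>CO[c:6]1[o:3][c:10](Br)[cH:5][c:7](=[O:8])[cH:1]1`

`Br[C:10]([CH:5]=[C:7]=[O:8])=[O:3].C[C:6]#[CH:1]>>C[c:6]1[o:3][c:10](Br)[cH:5][c:7](=[O:8])[cH:1]1`

The two reactions shown share their class: either one, taken from left to right as drawn, is a [4+2] cycloaddition of an alpha-oxoketene with an alkyne to a 4H-pyran-4-one.

The methoxy member and the methyl member share one left-hand partner: a chain of three carbons, C10, C5 and C7, in which C10 carries bromine and a double bond to O3, and C7 is the ketene carbon with a double bond to O8. The other left-hand partner, in each member, is a terminal alkyne with C6 triply bonded to C1, and C1 carrying hydrogen. The right-hand side of each member is one molecule, a six-membered ring with one oxygen in the ring and a carbonyl group at the ring position opposite that oxygen. Two bonds are new there, the same in both members: O3-C6 and C7-C1. No connection between two atoms is gone. O3-C10 and C5-C7, double on the left-hand side, are single on the right-hand side; C10-C5, single on the left-hand side, is double on the right-hand side; C6-C1, triple on the left-hand side, is double on the right-hand side. The one group that is changed is the substituent on C6: a methoxy group, bonded through its oxygen, in the methoxy member, and a methyl group in the methyl member. On the left-hand side it sits on the alkyne carbon C6, on the right-hand side on the ring carbon C6, bonded to O3 and C1: on each side, directly on an atom whose bonds change.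

Two reaction energies within 1.0 kcal/mol of each other are too close to call; otherwise the more negative one is named as the lower; either member's reaction energy is a difference between the separate, relaxed molecules of the two sides: right-hand side less left-hand side; the level B3LYP-D3(BJ)/def2-SVP and electronic energy are common to the four reaction energies; the same structures, those optimised in the gas phase, are used in both media.

In the gas phase the methoxy member shows a reaction energy of -62.6 kcal/mol, the methyl member one of -51.2 kcal/mol: the methoxy member is lower in reaction energy by 11.4 kcal/mol.

In a conductor-like polarizable continuum model of toluene the reaction energy of the methoxy member is -62.5 kcal/mol and that of the methyl member -50.8 kcal/mol, so that the methoxy member lies 11.7 kcal/mol lower.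

The methyl member's reaction energy less the methoxy member's equals the energy of an exchange on paper, in which the methyl member's reaction runs forwards and the methoxy member's backwards.

The shifts from the gas phase to the conductor-like model of toluene are +0.1 kcal/mol (the methoxy member) and +0.4 kcal/mol (the methyl member): the difference goes from +11.4 kcal/mol to +11.7 kcal/mol, a change of 0.3 kcal/mol.

For this class the count runs over 333 pairs, which draw on 229 reactions: 0.2 kcal/mol is the median size of a difference's change, 0.6 kcal/mol that of a reaction energy's shift; in eight pairs out of ten the change is 0.5 kcal/mol or less; ranking is possible in the gas phase for 217 pairs: in the conductor-like model of toluene the ranking comes out the same in 207, opposite in none, too close to call in 10; this pair is part of that count.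

For a pair of the class that was not counted, the difference in the conductor-like model of toluene can be put equal to the one in the gas phase, a rule that is off by 0.5 kcal/mol or less eight times out of ten; the ranking is kept in 207 of 217 ranked pairs; single reaction energies are shifted at least twice as much, 0.6 kcal/mol against 0.2 kcal/mol in the median; what is measured is the change of medium, not the error of the continuum model.

In this pair the difference changes by 0.3 kcal/mol, within the rule's 0.5 kcal/mol; and the methoxy member keeps the lower reaction energy from the gas phase to the conductor-like model of toluene.

How often such an estimate holds was counted on some computed cases of the class; for further cases it may hold less often.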